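The forecaster had the two drawn structures, the list of bonds that change, and the name of the method. It had no energy, no distance and no bond order from the calculation.

What do the structures say? The reactant `N[CH2:5]/[C:4](=[CH:2]/O)C[CH:3]=[O:7]` is an open chain. C4 carries three carbon arms: the aminomethylene carbon C5, the enol carbon C2 through a double bond, and a methylene group that runs on to the aldehyde carbon C3. The product `N[CH:5]1[CH:2](O)[C:4]12C[CH:3]2[OH:7]` holds two three-membered rings that share C4 as their only common atom. With labels the step is `N[CH2:5]/[C:4](C[CH:3]=[O:7])=[CH:2]/O>>N[CH:5]1[CH:2](O)[C:4]12C[CH:3]2[OH:7]`. C2-C5 forms and closes the ring that bears the amino and hydroxyl groups. C4-C3 forms and closes the other ring. C5-H5 breaks, and O7-H5 forms on what was the aldehyde oxygen. C3-O7 drops to a single bond, and C4-C2 drops to a single bond.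

How high did the forecaster expect the barrier to be? The forecaster reasoned that closing two small rings on one carbon while a hydrogen crosses several atoms is a most unfavourable rearrangement. It thought the polarity of the enol and the aldehyde would help little, since the carbon-carbon bond to be made at the aldehyde carbon runs to C4 and would demand severe twisting of the alkene. The barrier was therefore expected to lie above ordinary pericyclic values.

Where did it expect the saddle point? The forecaster argued that the hydrogen would have to travel a long way, so that the chain should already be folded toward the product shape at the top. It reasoned that the energy stored in the two rings would push the transition state late. The new carbon-carbon contact C2-C5 was expected to be fairly short there, and O7-H5 was expected to stand somewhat beyond a full bond.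

Now the calculation, beginning with geometry. At the saddle point the reacting atoms form a ring of six. The ring-closing contact in the optimised structure shows C2-C5 at 2.34 Å at the transition state, against C2-C5 at 1.52 Å at the product end of the path. On this distance, the blind forecast of 2.05 Å for C2-C5 at the transition state came out 0.29 Å too short.

What of the hydrogen on its way? The bond it leaves starts with C5-H5 at 1.11 Å at the reactant end of the path and is found with C5-H5 at 1.58 Å at the transition state. Its new partner holds it with O7-H5 at 1.10 Å, while the finished hydroxyl group has O7-H5 at 0.97 Å at the product end of the path. The blind forecast of 1.30 Å for O7-H5 at the transition state came out 0.20 Å too long.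

The second ring closure remains. The computed structure has C4-C3 at 1.64 Å, and the product has C4-C3 at 1.48 Å at the product end of the path.

How far has each bond come? A convention is needed here: by bond order is meant the Wiberg bond order in the IAO basis, by charge the IAO charge, at B3LYP-D3(BJ)/def2-SVP. By that measure C4-C3 has covered 71% of the way to its product bond order at the transition state, and O7-H5 has covered 72% of the way to its product bond order. For the bond being given up, C5-H5 has covered 68% of the way to its product bond order. For the remaining closure, C2-C5 has covered 31% of the way to its product bond order. As to sequence, along the path C4-C3 changes before C2-C5, and the path has a single stage. Over the whole set, on average the four forming and breaking bonds stand at 60% of their change in bond order at the transition state. Regarding the place of the saddle point, the blind forecast that the transition state would be late holds: the saddle point is late.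

How does the charge shift around the moving hydrogen? The hydrogen itself goes from 0.11 e on H5 at the reactant end of the path to 0.26 e on H5 at the transition state. The oxygen that receives it carries -0.38 e on O7 at the reactant end of the path and then -0.51 e on O7 at the transition state.

Last, the energies, with their convention: unless something else is named, an energy here is an electronic energy at ωB97M-V/def2-TZVP on geometries from B3LYP-D3(BJ)/def2-SVP in the gas phase, and a barrier is counted from the minimum at the reactant end of the path. The two ends of the path are separated by a reaction energy of 29.3 kcal/mol in electronic energy between the minima at the two ends of the path at ωB97M-V/def2-TZVP//B3LYP-D3(BJ)/def2-SVP in the gas phase. For the climb, the barrier in electronic energy above the minimum at the reactant end of the path in the gas phase, always with the saddle point and the minima on both sides as optimised at B3LYP-D3(BJ)/def2-SVP, comes to 72.0 kcal/mol at B3LYP-D3(BJ)/def2-SVP, 75.3 kcal/mol at M06-2X/def2-TZVP and 77.9 kcal/mol at ωB97M-V/def2-TZVP. Against the last of these values, the blind forecast of 85.0 kcal/mol for the barrier in electronic energy above the minimum at the reactant end of the path at ωB97M-V/def2-TZVP//B3LYP-D3(BJ)/def2-SVP in the gas phase came out 7.1 kcal/mol too high.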